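The question asks, for `C[C:5](=O)[CH2:2]/[N:6]=[N:7]/O>>C[C:5](=O)[N:7](O)[N:6]=[CH2:2]`, where C5-N7 forms and C2-C5 breaks, what barrier the step has and what to allow for on a next step of its class. What is called its class here: steps of two public data sets, computed anew, whose bonds form, break and change in order between the same elements and in the same pattern as this one's.

The reactant is an open chain. At one end, a methyl group stands on the carbonyl carbon C5, which bears a doubly bonded oxygen and is joined to the methylene carbon C2. C2 carries two hydrogens and is joined by a single bond to N6. N6 is joined by a double bond to N7, and N7 carries a hydroxyl group at the other end of the chain. C5 and N7 are thus separated by the atoms C2 and N6.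

Four bonds change. C5-N7 forms, and C2-C5 breaks. C2-N6 rises to a double bond, and N7-N6 drops to a single bond. The acetyl group, made up of C5 with its oxygen and its methyl group, therefore passes from C2 to N7, across N6. No hydrogen changes place: the two hydrogens remain on C2, and the hydroxyl group remains on N7. The reacting atoms are C2, C5, N6 and N7, and at the saddle point they form a ring of four atoms.

The product is again an open chain, with two new features: an acetyl group on N7, which now bears three single bonds, to C5, to N6 and to the hydroxyl oxygen; and a methylene end at C2, doubly bonded to N6.

Both barriers are electronic energies in the gas phase, counted from the minimum at the reactant end of the path, on geometries from B3LYP-D3(BJ)/def2-SVP. This step's barrier reads 54.9 kcal/mol at B3LYP/def2-SVP and 54.3 kcal/mol at B3LYP-D3(BJ)/def2-SVP, a move by -0.6 kcal/mol. In its class, 30 steps computed alike, the same change comes to -0.5 kcal/mol in the median and to between -1.1 kcal/mol and +0.3 kcal/mol in eight of ten: this step lies inside that span. Between B3LYP/def2-SVP and B3LYP-D3(BJ)/def2-SVP the class's median move is small, -0.5 kcal/mol: on a next step of this class computed alike it is the allowance that counts: 0.8 kcal/mol around the barrier at B3LYP/def2-SVP with the median added, as in eight of ten or more of these steps. This step's own sum, 54.4 kcal/mol, misses its barrier at B3LYP-D3(BJ)/def2-SVP by 0.1 kcal/mol: within the allowance; taken as it is, the barrier at B3LYP/def2-SVP misses that at B3LYP-D3(BJ)/def2-SVP by 0.6 kcal/mol; this step is itself among the 30 steps counted.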